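A: The forecaster's first thought on seeing `C(C)NC([C@@H]1[C@@H:1](O)[C@@H:8]([C@H](O1)n1c2nc(C#CCN3CCN(C)CC3)nc(c2nc1)N)[O:5][C:4](=[O:3])C)=O>>[C@@H]1(O[C@@H]([CH:8]=[C:1]1O)n1c2nc(C#CCN3CCN(CC3)C)nc(c2nc1)N)C(NCC)=O.[O:5]=[C:4](C)[OH:3]` was that O3 would reach over and take H1 from C1 as C8-O5 broke.

B: What kind of step is this, as drawn?

A: This is a loss of acetic acid from an acetate.

B: And what can be read off the structures alone?

A: The reactant has a five-membered ring with one oxygen in it. C8 bears the acetate, and C1 bears a hydroxyl and H1. O3-H1 forms, while C8-O5 and C1-H1 break. C4-O3 drops to a single bond, O5-C4 rises to a double bond, and C8-C1 becomes a double bond. The hydroxyl stays on C1 in the ring product, and the second product is acetic acid.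

B: Could O3 reach H1 at all?

A: The forecaster reasoned that the acetate on C8 and H1 on C1 lay on the same face of the ring. It concluded that the syn arrangement needed for the step was available.

B: What did it think would set the barrier?

A: The forecaster pictured a stretched carbon-oxygen bond with some positive character on C8. The forecaster reasoned that C8 sat next to the carbon bearing the ring oxygen and the nucleobase nitrogen. That withdrawing neighbour should destabilize the positive character and raise the barrier somewhat.

B: Was anything expected to pull the other way?

A: The forecaster expected the hydroxyl on C1 to make H1 a little more labile and to stabilize the developing double bond as an enol. It judged that these effects would roughly cancel or slightly raise the barrier of a simple ester.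

B: And the look of the transition state?

A: The forecaster expected C8-O5 to be well stretched. It expected the proton to be roughly shared between C1 and O3, with the transfer a little beyond the centre.

B: Now the calculation. How high is the step?

A: Numbers mean gas-phase electronic energy, counted from the path's first minimum. Both geometries and energies were produced by the neural network potential OrbMol v2. The potential aims to copy ωB97M-V in def2-TZVPD. A small network taught on like steps at the potential's target DFT level adjusted the electronic energies and left the geometries unchanged. The step comes out with a barrier of 52.5 kcal/mol. The blind guess of 50.0 kcal/mol for the barrier turned out 2.5 kcal/mol too low. The barrier belongs to a single starting conformer.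

B: And the balance between the two sides?

A: The calculation adds a -2.4 kcal/mol reaction energy, between the minima at either end, the products staying together as one complex.

B: What do the bonds look like at the transition state?

A: Bond orders are Wiberg values, taken from GFN2-xTB. Around H1 the calculation gives C1-H1 with a bond order of 0.44 in the transition state and O3-H1 with a bond order of 0.36. By these bond orders, the proton transfer is less advanced than the forecaster expected. Around C8 the computed structure has C8-O5 with a bond order of 0.35 and C8-C1 with a bond order of 1.31. Within the acetate unit stand C4-O3 with a bond order of 1.42 and O5-C4 with a bond order of 1.46.

B: Give me the distances, beginning with the hydrogen on carbon.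

A: The geometries give C1-H1 measuring 1.09 Å at the path's start and C1-H1 measuring 1.32 Å at the saddle point.

B: Now the bond to the acetate.

A: Here the computed structures carry C8-O5 measuring 1.43 Å at the start of the path and C8-O5 measuring 1.95 Å at the saddle point. The guess of 2.15 Å for C8-O5 was 0.20 Å too long.

B: And the bond that forms?

A: Acetic acid shows O3-H1 of length 0.98 Å at the product end of the path, and the saddle point shows O3-H1 of length 1.31 Å at the saddle. The forecast of 1.27 Å for O3-H1 lay 0.04 Å too short. Zero-point energy is missing from the electronic energies, while a hydrogen moves in this step.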